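Look first at what the forecaster could see: the structures, the bonds that change, the level, the medium and what was asked. What it could not see was any number from the calculation, and for the next few minutes you are in the same position.

Here is the reaction as drawn: `[CH3:8][OH:1].COC[C:6](C1CCCC1)=[O:5]>>[CH2:8]=[O:1].COC[C@@H:6](C1CCCC1)[OH:5]`.

The step drawn here, read from left to right, is an uncatalysed transfer of two hydrogens from an alcohol to a carbonyl group.

Partner A is `[CH3:8][OH:1]`, which bears O1, H8, C8 and H1, and partner B is `COC[C:6](=[O:5])C1CCCC1`, which bears O5 and C6.

What changes? Two bonds form, H8-C6 and H1-O5, and two break, H8-C8 and O1-H1. C8-O1 rises to a double bond, and C6-O5 drops to a single bond. Look also at C6, which carries the cyclopentyl ring and the methoxymethyl arm.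

What would the forecaster make of all this? The forecaster reasoned that a double transfer should be costly with no metal to hold the two oxygens together. The forecaster expected C6 to be a poor hydride acceptor with two carbon groups on it. It also expected partner A to give up a strong carbon-hydrogen bond for a poor product. The forecaster guessed a figure for the barrier from those costs.

And the geometry? The forecaster pictured H1 roughly midway between two oxygens pulled toward each other. It guessed a length for each of the two bonds to H1, with H1-O5 marginally longer than O1-H1.

The forecaster judged the overall energy change to be roughly balanced, with an uphill loss of hydrogen from partner A paid for by a downhill reduction of partner B. From that balance it expected a central transition state.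

Now you may open the calculation. How high is the climb? Energies are given in electronic energy at ωB97M-V/def2-TZVP//B3LYP-D3(BJ)/def2-SVP in the gas phase, unless something else is named, and a barrier is counted from the complex of the two partners.

Where does the cost fall? The electronic distortion energy of partner A at B3LYP-D3(BJ)/def2-SVP in the gas phase, 52.4 kcal/mol, is larger than that of partner B, 17.0 kcal/mol. Against that stands an electronic interaction energy of -48.7 kcal/mol between the two distorted partners at the transition state at B3LYP-D3(BJ)/def2-SVP in the gas phase.

How does the barrier look across the methods? The barrier in electronic energy above the complex of the two partners in the gas phase, always with the saddle point and the minima on both sides as optimised at B3LYP-D3(BJ)/def2-SVP, comes to 30.0 kcal/mol at B3LYP-D3(BJ)/def2-SVP, 33.0 kcal/mol at B3LYP-D3(BJ)/6-31G(d), 31.9 kcal/mol at B3LYP-D3(BJ)/def2-TZVP, 33.0 kcal/mol at M06-2X/def2-TZVP and 34.7 kcal/mol at ωB97M-V/def2-TZVP.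

The blind forecast of 42.0 kcal/mol for the barrier in electronic energy above the complex of the two partners at ωB97M-V/def2-TZVP//B3LYP-D3(BJ)/def2-SVP in the gas phase was 7.3 kcal/mol too high.

The path closes with a reaction energy in electronic energy between the minima at the two ends of the path at ωB97M-V/def2-TZVP//B3LYP-D3(BJ)/def2-SVP in the gas phase that comes to 6.8 kcal/mol. At this level and between these minima, the step is more uphill than the rough balance that the forecaster expected.

Turn now to the optimised saddle point, and take H1 there. It has an H1-O5 distance of 1.15 Å at the transition state.

The forecast of 1.21 Å for H1-O5 was 0.06 Å too long, which counts as a hit.

The breaking bond comes then, with an O1-H1 distance of 1.23 Å, and the forecast of 1.17 Å for O1-H1 was 0.06 Å too short, which counts as a hit. The guess that H1-O5 would be marginally longer than O1-H1 does not hold, though: H1-O5 is the shorter bond.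

Around H8 the structure has an H8-C8 distance of 1.33 Å and an H8-C6 distance of 1.34 Å.

By bond order is meant the Wiberg bond order in the IAO basis, by charge the IAO charge, at B3LYP-D3(BJ)/def2-SVP.

Which way does charge move? The orbitals come first: the gap from the HOMO of partner A to the LUMO of partner B at B3LYP-D3(BJ)/def2-SVP, 6.8 eV, is smaller than the gap from the HOMO of partner B to the LUMO of partner A at B3LYP-D3(BJ)/def2-SVP, 8.2 eV. In the saddle point itself, partner A has given up 0.19 e of charge at the transition state, and partner B has taken up 0.19 e of charge at the transition state.

What about the bonds themselves? The bond order of H8-C6 at the transition state, 0.45, and that of H1-O5, 0.48, are about the same, and the bond order of O1-H1 at the transition state, 0.39, is smaller than that of H8-C8, 0.48. The two carbon-oxygen bonds show a bond order of 1.35 for C8-O1 at the transition state and a bond order of 1.26 for C6-O5.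

How do the changes run? Along the path the bonds change in one stage, and along the path H1-O5 and H8-C6 change together. Compare the bonds in pairs: H8-C8 and H8-C6 are about equally far along at the transition state, and H1-O5 and O1-H1 are about equally far along at the transition state.

So where on the path does the saddle point stand? On average the four forming and breaking bonds stand at 52% of their change in bond order at the transition state.

The blind forecast that the transition state would be central holds: the transition state is central.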